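Which bonds have to be made and broken in `C/[N:2]=[C:9](\c1ccc(F)cc1)[N:5]=[N+:8]=[N-:6]>>C[n:2]1[c:9](-c2ccc(F)cc2)[n:5][n:8][n:6]1`, and how high is the barrier?

Start with the one bond that has to be made: N2-N6 forms. It joins N2, the imine nitrogen that carries the methyl group, to N6, the terminal nitrogen of the azide group. Nothing has to be broken outright. Every atom keeps the neighbours it has in the reactant and gains at most one new one, and the whole event takes place inside one molecule, with reactant and product made of the same atoms.

Now take the chain atom by atom, as drawn. C9 is the carbon in the middle of the reactant: it bears the fluorophenyl ring, it is double-bonded to N2, and it is single-bonded to N5. N5 opens the azide group, N8 is its middle nitrogen with the formal plus charge, and N6 is its end with the formal minus charge.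

Next, read the product the same way. N2-C9 drops to a single bond. C9-N5 rises to a double bond, and N5-N8 drops to a single bond. The two formal charges of the azide group are gone, and the product carries none. Count round the ring: N2, C9, N5, N8 and N6 make five atoms, and the ring is a tetrazole. N2 now has three neighbours: the methyl group, C9 and N6. C9 still holds the fluorophenyl ring, and N8 stands between N5 and N6. The methyl group and the fluorophenyl ring come through the step as drawn on both sides.

That gives us the two ends of the path, and one transition state lies between them.

Energies are electronic, at B3LYP-D3(BJ)/def2-SVP; the barrier is counted from the minimum at the reactant end of the path; each number in a solvent rests on single points at the gas-phase geometries and is set against the gas phase; 0.5 kcal/mol or less counts as about the same.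

The calculation gives this ring closure a barrier of 13.0 kcal/mol in the gas phase.

Acetonitrile lowers the barrier by 0.6 kcal/mol in the conductor-like model and lowers it by 1.2 kcal/mol in SMD.

Toluene lowers the barrier by 0.3 kcal/mol in the conductor-like model and lowers it by 0.9 kcal/mol in SMD: the first counts as about the same as in the gas phase.

In the conductor-like model the barrier comes out about the same in acetonitrile and in toluene: 0.3 kcal/mol apart.

The charges are IAO charges.

The labelled atoms are N2, C9, N5, N8 and N6, the five atoms of the chain that closes, and the bonds that change at them are N2-N6, C9-N5, N2-C9, N5-N8 and N8-N6.

Signs aside, the labelled atoms bear 0.24 e less charge at the transition state than at the reactant end of the path.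

Take 100 steps computed alike whose labelled atoms bear over 0.10 e less charge, signs aside, at the transition state: acetonitrile in the conductor-like model lowers the barrier in 31 of them, leaves it about the same in 35 and raises it in 34; this step is among the 31 with the lower barrier; in SMD acetonitrile lowers this step's barrier.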